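On seeing `CCO[C:1](C)=[O:4]` beside `[H][H]`, the forecaster thought of a strong bond that would have to be given up for little return. What do the drawn structures themselves require? In the reactants C1 carries a double bond to O4, and Ha and Hb are bonded only to each other. In the product `CCO[CH:1](C)[OH:4]` the picture is different. C1-Hb forms, O4-Ha forms and Ha-Hb breaks, while C1-O4 drops to a single bond. The four reacting atoms make a ring of four at the transition state.

How high should the barrier be? The forecaster reasoned that the bond between the two hydrogen atoms would have to be polarised and largely broken before the new bonds paid anything back. It reasoned that a four-membered arrangement of this kind would be electronically unfavourable. The forecaster argued that the ethoxy oxygen would donate into the carbonyl group, so that the reactant should be stabilised and the carbonyl carbon should be a poorer target. That stabilisation was expected to be given up as the carbon becomes tetrahedral. The barrier was therefore expected to lie at or beyond the top of what such additions would cost.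

What about the geometry? The forecaster pictured one hydrogen as proton-like and bound for oxygen, and it pictured the other as hydride-like and bound for carbon. Both new contacts were expected to stand clearly above their final bond lengths. Where should the saddle point sit between the two sides? The forecaster concluded that it would be late, since the ester's stabilisation should have to be surrendered. It thought that the partial bonds would be fairly short by then and that the carbon would be noticeably pyramidal.

Bond orders (Wiberg, IAO basis) and IAO charges are ours, at B3LYP-D3(BJ)/def2-SVP on the geometries of the RGD1 data set. The saddle point and the energies are that set's own: electronic energies at B3LYP-D3/TZVP in the gas phase, each side as the set optimised it, each molecule on its own. The set assigned the saddle point to this reaction with a trained classifier, and it reports no path followed from it at a DFT level.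

What has to be known about the ring at once is how close Hb stands to C1. The optimised saddle point has a C1-Hb distance of 1.63 Å at the transition state. On that contact, the forecast of 1.50 Å for C1-Hb came out 0.13 Å too short, which counts as a hit. The next question concerns the other new contact, at oxygen. There the geometry shows an O4-Ha distance of 1.25 Å. The forecast of 1.30 Å for O4-Ha came out 0.05 Å too long, which counts as a hit. The bond that breaks completes the ring, with an Ha-Hb distance of 1.08 Å.

Distances alone do not say how much bonding each contact carries. What do the bond orders add? For the two new bonds, the bond order of C1-Hb at the transition state, 0.31, and that of O4-Ha, 0.33, are about the same. The carbonyl bond appears with a bond order of 1.15 for C1-O4 at the transition state. How much of its whole change has each bond made? Among the new bonds, C1-Hb has made 34% of its change in bond order, and O4-Ha has made 38% of its change in bond order. For the breaking bond, Ha-Hb has made 70% of its change in bond order. Set against either new bond, Ha-Hb is further along than C1-Hb at the transition state, and at the transition state, Ha-Hb is further along than O4-Ha. One figure gathers the three: on average the three forming and breaking bonds stand at 47% of their change in bond order at the transition state. As to where the saddle point lies between the two sides, the blind forecast that the transition state would be late does not hold: the transition state is central.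

Only now is it worth asking what all this costs. How do the two sides compare in energy? The data set has a -3.8 kcal/mol reaction energy. And the way back? It faces a reverse barrier above the product that comes to 74.2 kcal/mol. What remains is the forward climb, which comes out as a 70.3 kcal/mol barrier above the separate reactants. Regarding this height, the blind forecast of 87.0 kcal/mol for the barrier came out 16.7 kcal/mol too high.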